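`CO[C:9]1=[N:2][C@H:1](C2OCCO2)[CH2:7]1>>CO[C:9](/[N:2]=[CH:1]/C1OCCO1)=[CH2:7]`

`CO[C:9]1=[N:2][C@H:1](OC(C)(C)C)[CH2:7]1>>CO[C:9](/[N:2]=[CH:1]/OC(C)(C)C)=[CH2:7]`

Each of the two reactions drawn here, read from left to right, is a four-electron ring opening of a 1-azetine.

The single change between the two structures is the group on C1. In the 1,3-dioxolan-2-yl member that group is joined through a carbon bearing two oxygens, and a two-carbon bridge ties those oxygens to each other, closing a ring of its own. In the tert-butoxy member the group is joined through an oxygen, and that oxygen bears a carbon with three methyl groups. The rest of the two molecules is the same. Each reactant is a four-membered ring of one nitrogen and three carbons. The ring runs from C1 to N2, C9 and C7 and back to C1: C9 bears a methoxy group and is double-bonded to N2, C7 is a methylene carbon, and C1 bears one hydrogen beside the varied group. In both reactions C7-C1 breaks and no bond forms. In the same step C7-C9 rises to a double bond, N2-C1 rises to a double bond, and C9-N2 drops to a single bond. The varied group thus sits directly on an atom that loses a bond. Each product is an open chain with a methylene end at C7 and the varied group at its other end, on C1.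

One set of geometries, from B3LYP-D3(BJ)/def2-SVP, serves both kinds of energy, and the harmonic frequencies come from there too; every barrier below is computed at B3LYP-D3(BJ)/def2-SVP in the gas phase; the two barriers have the same kind of zero: the reactant at its lowest located minimum; two barriers that lie 1.0 kcal/mol or less apart count as too close to call; 298.15 K and 1 atm, ideal gas, are the conditions of the free energies.

The 1,3-dioxolan-2-yl member comes to a barrier of 38.1 kcal/mol in electronic energy, the tert-butoxy member to one of 23.6 kcal/mol, a gap of 14.5 kcal/mol with the tert-butoxy member as the lower.

In free energy the barrier is 35.6 kcal/mol for the 1,3-dioxolan-2-yl member and 22.5 kcal/mol for the tert-butoxy member; the gap is 13.1 kcal/mol, and the lower barrier is the tert-butoxy member's.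

The barriers move by -2.5 kcal/mol for the 1,3-dioxolan-2-yl member and by -1.1 kcal/mol for the tert-butoxy member between electronic energy and free energy; taken as the tert-butoxy member's barrier less the 1,3-dioxolan-2-yl member's, the gap is -14.5 kcal/mol in electronic energy and -13.1 kcal/mol in free energy, a move of 1.4 kcal/mol.

With 399 pairs of 336 reactions of this class counted, by size, the median move is 1.6 kcal/mol for a barrier and 0.3 kcal/mol for a gap, and eight gaps of ten move by 0.7 kcal/mol or less; among the 266 pairs with a called gap in electronic energy the order is the same in free energy for 251, the other way round for none and too close to call for 15; the count takes in this pair too.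

As for a further pair of this class, the gap in electronic energy carries over to free energy as it is, within 0.7 kcal/mol in eight cases of ten; against a gap's 0.3 kcal/mol, a barrier's own median move is 1.6 kcal/mol: twice as much or more; how true the harmonic treatment is lies outside these numbers.

Here the gap moves by 1.4 kcal/mol, which is beyond the allowance of 0.7 kcal/mol; and the order stands: the lower barrier is the tert-butoxy member's in electronic energy and in free energy.

How often such an estimate holds was counted on some computed cases of the class; for further cases it may hold less often.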